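Let us begin with what the forecaster has on the board: the structures, the bonds that change, the level, the medium and the questions asked. It has no number from the calculation, neither an energy nor a distance. Here is the step as drawn: `CC[N:3](/[CH:2]=[N:7]/c1c(F)c(F)c(F)c(F)c1F)[C:4](C)=O>>CC/[N:3]=[CH:2]/[N:7](c1c(F)c(F)c(F)c(F)c1F)[C:4](C)=O`.

As drawn, from left to right, this step is a 1,3-shift of an acyl group between the two nitrogens of an amidine.

Reading the labels, we see the acetyl carbon C4 bonded to N3, which also bears the ethyl group, while N7 bears the pentafluorophenyl group. C2 carries a hydrogen and joins both nitrogens, with its double bond to N7 on the left of the arrow. On the right, C4 is bonded to N7 and the double bond lies between C2 and N3. So C4-N7 forms, C4-N3 breaks, N3-C2 rises to a double bond and C2-N7 drops to a single bond.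

What would someone make of that with no computer at hand? The forecaster pictured N3, C2, N7 and C4 as a cyclic arrangement, with the lone pair of N7 attacking the acyl carbon. It reasoned that the amide stabilisation on N3 would be lost in the same motion. The forecaster argued that the cyclic geometry would force small angles at C4 and C2. It judged that the barrier would sit above ordinary amide rotations and below a bond homolysis, and it guessed a single figure for it.

The forecaster reasoned that the pentafluorophenyl group would withdraw electrons strongly from N7. It expected a weaker amide in the product, with the acetyl on that nitrogen. It inferred a mildly uphill step from that. The forecaster concluded that the transition state would be central. It pictured a tetrahedral-like C4 held between the two nitrogens, and it guessed a length for each partial bond, with C4-N7 a little shorter than C4-N3.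

Now we turn to the calculation, and to the height of the barrier. Here the level is ωB97M-V/def2-TZVP//B3LYP-D3(BJ)/def2-SVP in the gas phase, energies are told in electronic energy and a barrier is measured from the reactant at its lowest located minimum, save where something else is named. We start with the surroundings. The barrier, counted from the reactant at its lowest located minimum, moves by 0.1 kcal/mol on the way from the gas phase into the SMD (solvation model based on density) continuum model of acetonitrile, at B3LYP-D3(BJ)/def2-SVP, in electronic energy: the two values count as about the same. Next, the barrier, counted from the reactant at its lowest located minimum, moves by 0.8 kcal/mol on the way from the gas phase into the SMD (solvation model based on density) continuum model of toluene, at B3LYP-D3(BJ)/def2-SVP, in electronic energy: the two values count as about the same. Now the height itself, across the methods. One set of structures, the saddle point and the minima on both sides as optimised at B3LYP-D3(BJ)/def2-SVP, gives a barrier in electronic energy above the reactant at its lowest located minimum in the gas phase of 38.2 kcal/mol at B3LYP-D3(BJ)/def2-SVP, 38.5 kcal/mol at B3LYP/6-31G(d), 42.4 kcal/mol at M06-2X/6-31G(d), 42.4 kcal/mol at M06-2X/def2-TZVP and 40.4 kcal/mol at ωB97M-V/def2-TZVP. The blind forecast of 33.0 kcal/mol for the barrier in electronic energy above the reactant at its lowest located minimum at ωB97M-V/def2-TZVP//B3LYP-D3(BJ)/def2-SVP in the gas phase was 7.4 kcal/mol too low. For the step from end to end, the calculation has a 3.8 kcal/mol reaction energy between the reactant and the product, each at its lowest located minimum, in electronic energy at ωB97M-V/def2-TZVP//B3LYP-D3(BJ)/def2-SVP in the gas phase.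

Then we ask how long the two bonds to C4 are. The path opens with a C4-N3 distance of 1.42 Å at the reactant end of the path and closes with a C4-N7 distance of 1.42 Å at the product end of the path. Between these stands the saddle point, with a single imaginary frequency of 332i cm-1. The bond that forms shows a C4-N7 distance of 1.85 Å at the transition state. The forecast of 1.90 Å for C4-N7 was 0.05 Å too long, which counts as a hit. The bond that breaks shows a C4-N3 distance of 1.85 Å. The forecast of 1.98 Å for C4-N3 was 0.13 Å too long, which counts as a hit.

Distances give us one view of this structure, and we now want bond orders and charges as well. The charges are IAO charges and the bond orders are of Wiberg's kind, in the IAO basis, at B3LYP-D3(BJ)/def2-SVP. At C4 we find C4-N7 with a bond order of 0.47 at the transition state and C4-N3 with a bond order of 0.47. Inside the amidine we find N3-C2 with a bond order of 1.57 and C2-N7 with a bond order of 1.33. The migrating carbon carries a charge of 0.43 e on C4 at the reactant end of the path and then a charge of 0.46 e on C4 at the transition state. The nitrogen that lets go carries a charge of -0.15 e on N3 at the reactant end of the path and then a charge of -0.23 e on N3 at the transition state. The nitrogen that receives the acyl group carries a charge of -0.32 e on N7 at the reactant end of the path and then a charge of -0.27 e on N7 at the transition state.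

How far along is the whole motion? C4-N7 has covered 44% of the way to its product bond order, and C4-N3 has covered 56% of the way to its product bond order. On average the two forming and breaking bonds stand at 50% of their change in bond order. Of the stretching of the two forming and breaking bonds in the imaginary mode, C4-N7 makes up 45%. The saddle point also has a synchronicity of 0.88 at the transition state. The blind forecast that the transition state would be central holds: the transition state is central.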